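The bonds to be made and broken are those of the reaction `C[S@:4]([CH2:2][CH3:6])=[N:8]S(=O)(=O)CC#N>>[CH2:6]=[CH2:2].C[S:4][NH:8]S(=O)(=O)CC#N`: H6 leaves C6 for N8, so that H6-N8 forms and H6-C6 breaks, and C2-S4 breaks as well, which detaches both carbons of the ethyl group from sulfur. The reactant is a sulfilimine. Its sulfur, S4, carries a methyl group and the ethyl group and is doubly bound to N8, and the drawing specifies the configuration at this stereocentre. The ethyl group is attached through its methylene carbon, C2. Its terminal carbon, C6, is a methyl carbon, and H6 is one of the three hydrogens there. N8 bears a sulfonyl group, whose sulfur carries two oxygens and a cyanomethyl group, with a methylene carbon between that sulfur and the cyano group. In the products, C6-C2 rises to a double bond, and C2 and C6 are the two methylene ends of ethene. The second product is a sulfenamide, in which N8 now bears the former H6 and is singly bound to S4.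

Of this reaction's class 40 reactions are computed by us and summarised on a card (the numbers of one class's reactions, counted together); each is, as drawn, a syn elimination of a sulfilimine over five centres, the nitrogen taking the beta hydrogen, giving an alkene and a sulfenamide; without exception they start from an N-acylsulfilimine with an ethyl group or a tert-butyl group on sulfur, or an N-sulfonylsulfilimine with an ethyl group or a tert-butyl group on sulfur. The level is ωB97M-V/def2-TZVP//B3LYP-D3(BJ)/def2-SVP in the gas phase, the energies are electronic, and a barrier counts from the minimum at the reactant end of the path. 33.9 kcal/mol is the card's median barrier, and 30.0 kcal/mol to 35.7 kcal/mol holds eight of ten of its barriers. As an estimate for a member left out, the median of the others has a mean absolute error of 1.7 kcal/mol; for 70% of the members it lies within two kcal/mol. For this reaction the estimate, the median of the other members, is 33.7 kcal/mol. This reaction's own calculation finds a barrier of 35.8 kcal/mol. This barrier lies at the upper edge of the span in which eight of ten of the card's barriers lie, within 0.1 kcal/mol of that end. By 2.1 kcal/mol the estimate is too low: a miss about as large as the card's mean error, 1.7 kcal/mol. At the saddle point, in eight of ten of the card's reactions H6-N8 measures between 1.40 Å and 1.47 Å; the card's estimate is 1.43 Å, the calculated length 1.39 Å; in eight of ten of the card's reactions H6-C6 measures between 1.25 Å and 1.30 Å; the card's estimate is 1.28 Å, the calculated length 1.32 Å; in eight of ten of the card's reactions C2-S4 measures between 2.39 Å and 2.55 Å; the card's estimate is 2.41 Å, the calculated length 2.46 Å.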